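Notes to self on this step, straight off the drawing: `C[C:4]([C-:8](C#N)[N+:3](c1ccc([N+](=O)[O-])cc1)=[CH2:2])=[O:7]>>C[C:4]1=[C:8](C#N)[N:3](c2ccc([N+](=O)[O-])cc2)[CH2:2][O:7]1`. N3 carries the formal positive charge and a nitrophenyl ring, and it is joined by a double bond to the methylene end, C2. Next to it sits C8, with the formal negative charge, a cyano group and the acetyl carbon C4. The oxygen of that acetyl group, O7, is the other reacting end.

As drawn, from left to right, this step is a ring closure of an acyl azomethine ylide to a 4-oxazoline.

C2-O7 is the one new bond to form, and no bond breaks outright in the drawing. The product ring has five members. As drawn, N3-C2 drops to a single bond, C4-O7 drops to a single bond, and C8-C4 rises to a double bond.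

Bond orders are Wiberg bond orders in the IAO basis and charges are IAO charges, at B3LYP-D3(BJ)/def2-SVP. Open questions: how long is the new bond at the saddle point, how far has it come, and where does that point lie between the two ends? How does charge shift on the two atoms that meet? How high is the climb, and where does the step finish?

The optimised saddle point has C2-O7 measuring 2.14 Å at the transition state, and the finished ring has C2-O7 measuring 1.42 Å at the product end of the path. For the new bond, the calculation finds a bond order of 0.32 for C2-O7 at the transition state, and C2-O7 stands at 26% of its change in bond order. Around the ring, the same structure shows a bond order of 1.44 for N3-C2, a bond order of 1.51 for C4-O7 and a bond order of 1.29 for C8-C4. This is an early transition state.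

Now the charges on the two ends. The methylene end shows a charge of -0.19 e on C2 at the reactant end of the path and then a charge of -0.04 e on C2 at the transition state. The oxygen end shows a charge of -0.47 e on O7 at the reactant end of the path and then a charge of -0.44 e on O7 at the transition state.

On to the energies. What follows is electronic energy at ωB97M-V/def2-TZVP on geometries from B3LYP-D3(BJ)/def2-SVP in the gas phase, with each barrier counted from the minimum at the reactant end of the path, wherever nothing else is named. The climb comes out as a 4.2 kcal/mol barrier at ωB97M-V/def2-TZVP//B3LYP-D3(BJ)/def2-SVP in the gas phase, in electronic energy, above the minimum at the reactant end of the path. With a continuum around the molecule, the barrier, counted from the reactant at its lowest located minimum, moves by 0.9 kcal/mol on the way from the gas phase into the SMD (solvation model based on density) continuum model of acetonitrile, at B3LYP-D3(BJ)/def2-SVP, in electronic energy: the two values count as about the same. The step finishes with a -15.0 kcal/mol reaction energy at ωB97M-V/def2-TZVP//B3LYP-D3(BJ)/def2-SVP in the gas phase, in electronic energy, between the minima at the two ends of the path.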